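Question: for the step `COc1ccccc1[N+:5](=[CH2:8])[C-:4](C#N)[C:2](C)=[O:3]>>COc1ccccc1[N:5]1[CH2:8][O:3][C:2](C)=[C:4]1C#N`, how far does the barrier differ from level to level of theory when the saddle point and the minima stay those of a single optimisation?

In the reactant, N5 carries a formal positive charge and three groups: a phenyl ring with a methoxy group on the carbon next to the one bonded to N5, the methylene carbon C8 joined to it by a double bond, and C4. C4 carries the formal negative charge, a cyano group and the acyl carbon C2. C2 bears a methyl group and a double bond to O3. The methylene end C8 and the acyl oxygen O3 are the two atoms that the product joins. The new C8-O3 bond closes a five-membered ring of N5, C8, O3, C2 and C4. The N5-C8 bond drops to a single bond, the C2-O3 bond drops to a single bond, and the C4-C2 bond rises to a double bond. Both formal charges are gone in the product, while the cyano group stays on C4, the methyl group on C2 and the aryl ring on N5. As drawn, from left to right, this step is a ring closure of an acyl azomethine ylide to a 4-oxazoline.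

The saddle point and the minima on both sides were optimised at B3LYP-D3(BJ)/def2-SVP, and every other level is a single point on those structures. How high is the barrier at the level of the optimisation? What happens to it when the functional is exchanged on one basis set, and what when the basis set is exchanged for one functional? Does the closed ring lie below the open reactant at each level, and by how much?

Here the level is B3LYP-D3(BJ)/def2-SVP in the gas phase, energies are told in electronic energy and a barrier is measured from the reactant at its lowest located minimum, save where something else is named. To start, going from B3LYP-D3(BJ)/def2-SVP to B3LYP/6-31G(d)//B3LYP-D3(BJ)/def2-SVP, in electronic energy in the gas phase, lowers the barrier, counted from the reactant at its lowest located minimum, by 1.7 kcal/mol. Then, on that same basis set with a second functional, going from B3LYP-D3(BJ)/def2-SVP to M06-2X/6-31G(d)//B3LYP-D3(BJ)/def2-SVP, in electronic energy in the gas phase, moves the barrier, counted from the reactant at its lowest located minimum, by 0.1 kcal/mol: the two values count as about the same. With the basis set exchanged for this functional, going from B3LYP-D3(BJ)/def2-SVP to M06-2X/def2-TZVP//B3LYP-D3(BJ)/def2-SVP, in electronic energy in the gas phase, moves the barrier, counted from the reactant at its lowest located minimum, by 0.5 kcal/mol: the two values count as about the same. Two further functionals remain on that second basis set. For the first of them, going from B3LYP-D3(BJ)/def2-SVP to PBE0-D3(BJ)/def2-TZVP//B3LYP-D3(BJ)/def2-SVP, in electronic energy in the gas phase, lowers the barrier, counted from the reactant at its lowest located minimum, by 1.7 kcal/mol. For the second, going from B3LYP-D3(BJ)/def2-SVP to ωB97X-D/def2-TZVP//B3LYP-D3(BJ)/def2-SVP, in electronic energy in the gas phase, moves the barrier, counted from the reactant at its lowest located minimum, by 0.6 kcal/mol: the two values count as about the same.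

Now the barriers themselves, in the same order. Level after level on the same structures (the saddle point and the minima on both sides, from B3LYP-D3(BJ)/def2-SVP), the barrier in electronic energy above the reactant at its lowest located minimum in the gas phase reads 7.9 kcal/mol at B3LYP-D3(BJ)/def2-SVP, 6.2 kcal/mol at B3LYP/6-31G(d), 8.0 kcal/mol at M06-2X/6-31G(d), 8.4 kcal/mol at M06-2X/def2-TZVP, 6.2 kcal/mol at PBE0-D3(BJ)/def2-TZVP and 7.3 kcal/mol at ωB97X-D/def2-TZVP.

The other end of the path comes next, again in the same order. The closed ring starts from a -7.1 kcal/mol reaction energy at B3LYP-D3(BJ)/def2-SVP in the gas phase, in electronic energy, between the reactant and the product, each at its lowest located minimum. Next in line stands a -9.3 kcal/mol reaction energy at B3LYP/6-31G(d)//B3LYP-D3(BJ)/def2-SVP in the gas phase, in electronic energy, between the reactant and the product, each at its lowest located minimum. The second functional brings a -13.4 kcal/mol reaction energy at M06-2X/6-31G(d)//B3LYP-D3(BJ)/def2-SVP in the gas phase, in electronic energy, between the reactant and the product, each at its lowest located minimum. Its entry on the second basis set is a -12.2 kcal/mol reaction energy at M06-2X/def2-TZVP//B3LYP-D3(BJ)/def2-SVP in the gas phase, in electronic energy, between the reactant and the product, each at its lowest located minimum. The third functional brings a -11.4 kcal/mol reaction energy at PBE0-D3(BJ)/def2-TZVP//B3LYP-D3(BJ)/def2-SVP in the gas phase, in electronic energy, between the reactant and the product, each at its lowest located minimum. The list closes with a -11.0 kcal/mol reaction energy at ωB97X-D/def2-TZVP//B3LYP-D3(BJ)/def2-SVP in the gas phase, in electronic energy, between the reactant and the product, each at its lowest located minimum.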